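`C/[C:6](CC#N)=[S+:3]\[O-:4].c1coc([C:2]#[CH:9])n1>>C[C@:6]1(CC#N)[S:3][O:4][C:2](c2ncco2)=[CH:9]1`

`C/[C:6](CC#N)=[S+:3]\[O-:4].FC(F)(F)[C:2]#[CH:9]>>C[C@@:6]1(CC#N)[S:3][O:4][C:2](C(F)(F)F)=[CH:9]1`

Each of the two reactions drawn here, read from left to right, is a 1,3-dipolar cycloaddition of a sulfine (a thiocarbonyl oxide) to an alkyne.

What the oxazol-2-yl member and the trifluoromethyl member share is the sulfine and the way it is joined to a terminal alkyne. In the sulfine, C6 carries a methyl group and a cyanomethyl group and stands in a double bond to S3; S3 bears the formal positive charge and a single bond to O4, which bears the formal negative charge. In the alkyne, C9 carries the terminal hydrogen and is triply bonded to C2. In both members two new bonds form, C6-C9 and O4-C2, in the same step. C6-S3 drops to a single bond, and C9-C2 drops to a double bond. The one group that is changed sits on C2, directly on an atom that takes up a new bond: the oxazol-2-yl member has an oxazole ring attached there through the ring carbon between its oxygen and its nitrogen, the trifluoromethyl member a carbon with three fluorines. Each product is a five-membered ring of C6, S3, O4, C2 and C9, with the double bond between C2 and C9. C6 is a saturated ring carbon bearing the methyl and cyanomethyl groups, and C2 bears the changed group beside O4.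

No lower barrier is named where the two lie within 1.0 kcal/mol; the barriers are given in electronic energy, in the gas phase; a barrier means, for both members, the height above the separated molecules; the energies at both levels rest on the geometries optimised at B3LYP-D3(BJ)/def2-SVP. At B3LYP-D3(BJ)/def2-SVP the barrier is 12.7 kcal/mol for the oxazol-2-yl member and 12.7 kcal/mol for the trifluoromethyl member; to the tenth there is no gap: too close to call. The oxazol-2-yl member comes to a barrier of 23.2 kcal/mol at ωB97M-V/def2-TZVP, the trifluoromethyl member to one of 21.9 kcal/mol, a gap of 1.3 kcal/mol with the trifluoromethyl member as the lower. The change from B3LYP-D3(BJ)/def2-SVP to ωB97M-V/def2-TZVP moves the oxazol-2-yl member's barrier by +10.5 kcal/mol and the trifluoromethyl member's by +9.2 kcal/mol; the gap, the trifluoromethyl member's barrier less the oxazol-2-yl member's, goes from 0.0 kcal/mol to -1.3 kcal/mol: a move of 1.3 kcal/mol. For the 562 pairs counted in this class, which 457 reactions make up, the same change of level moves a barrier by 10.3 kcal/mol in the median and a pair's gap by 0.5 kcal/mol, sizes without sign; eight of ten gaps move by 1.1 kcal/mol or less; 276 of the pairs have a gap that is called at B3LYP-D3(BJ)/def2-SVP: at ωB97M-V/def2-TZVP the order is kept in 214 of these, turned round in none and too close to call in 62; this pair is one of those counted. Where a further pair of the class comes in, take the gap at B3LYP-D3(BJ)/def2-SVP as the estimate of the gap at ωB97M-V/def2-TZVP, usually to within 1.1 kcal/mol; against a gap's 0.5 kcal/mol, a barrier's own median move is 10.3 kcal/mol: twice as much or more; none of these numbers says how accurate either level is. The gap of this pair moves by 1.3 kcal/mol, which lies beyond the 1.1 kcal/mol that covers eight cases of ten; and an order that cannot be called at B3LYP-D3(BJ)/def2-SVP is called at ωB97M-V/def2-TZVP: the lower barrier is the trifluoromethyl member's.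

How often such an estimate holds was counted on some computed cases of the class; for further cases it may hold less often.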